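`CC(=O)[C:1](C)=[N+:2]=[N-:7].CS(=O)(=O)[C:5]#[N:8]`

We have two bonds to make, C1-C5 and N7-N8, and C1-N2 drops to a single bond. C5-N8 is drawn triple on the left and double on the right. On the board we write `CC(=O)[C:1](C)=[N+:2]=[N-:7].CS(=O)(=O)[C:5]#[N:8]>>CC(=O)[C@@:1]1(C)[N:2]=[N:7][N:8]=[C:5]1S(C)(=O)=O`. As drawn, from left to right, this step is a 1,3-dipolar cycloaddition of a diazo compound to a cyano group. Reading across, we see C1, N2, N7, N8 and C5 end up in a five-membered ring. C1 keeps its methyl group and its acetyl group, and C5 keeps its methylsulfonyl group.

How high is the saddle point between these two ends? And what happens to that height as we change the kind of energy, the level and the medium?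

We fix our convention before we write any energy: unless something else is named, barriers are counted from the separated molecules and given in electronic energy, in the gas phase, at ωB97M-V/def2-TZVP//B3LYP-D3(BJ)/def2-SVP. For this step the calculation gives a 10.9 kcal/mol barrier above the separated molecules, in electronic energy at ωB97M-V/def2-TZVP//B3LYP-D3(BJ)/def2-SVP in the gas phase.

Now we walk through the kinds of energy. Next comes a 12.1 kcal/mol barrier above the separated molecules, in electronic energy with zero-point energy at ωB97M-V/def2-TZVP//B3LYP-D3(BJ)/def2-SVP in the gas phase. Then we write an 11.4 kcal/mol barrier above the separated molecules, in enthalpy at ωB97M-V/def2-TZVP//B3LYP-D3(BJ)/def2-SVP in the gas phase.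

The free energy of activation is the difference in Gibbs free energy between the transition state and the separated reactants at a stated temperature and standard state.

Our first entry of this kind is a 26.2 kcal/mol barrier above the separated molecules, in free energy (harmonic, 1 atm) at ωB97M-V/def2-TZVP//B3LYP-D3(BJ)/def2-SVP in the gas phase. With the low modes treated differently, the board shows a 26.6 kcal/mol barrier above the separated molecules, in free energy (low modes after Grimme, 1 atm) at ωB97M-V/def2-TZVP//B3LYP-D3(BJ)/def2-SVP in the gas phase. We change the standard state and find a 24.3 kcal/mol barrier above the separated molecules, in free energy (harmonic, 1 M) at ωB97M-V/def2-TZVP//B3LYP-D3(BJ)/def2-SVP in the gas phase. Our last entry of this kind is a 24.7 kcal/mol barrier above the separated molecules, in free energy (low modes after Grimme, 1 M) at ωB97M-V/def2-TZVP//B3LYP-D3(BJ)/def2-SVP in the gas phase.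

Now we keep the geometries and change the level. With the saddle point and the minima on both sides kept as optimised at B3LYP-D3(BJ)/def2-SVP, the barrier in electronic energy above the separated molecules in the gas phase comes to 4.3 kcal/mol at B3LYP-D3(BJ)/def2-SVP, 15.6 kcal/mol at B3LYP/6-31G(d), 8.7 kcal/mol at ωB97X-D/6-311+G(d,p) and 10.9 kcal/mol at ωB97M-V/def2-TZVP. We set each of two levels against the geometry's own. For the first, from B3LYP-D3(BJ)/def2-SVP to B3LYP/6-31G(d)//B3LYP-D3(BJ)/def2-SVP the barrier, counted from the separated molecules, rises by 11.3 kcal/mol; both barriers are in electronic energy in the gas phase. For the second, from B3LYP-D3(BJ)/def2-SVP to ωB97X-D/6-311+G(d,p)//B3LYP-D3(BJ)/def2-SVP the barrier, counted from the separated molecules, rises by 4.4 kcal/mol; both barriers are in electronic energy in the gas phase.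

Last of all, the barrier, counted from the separated molecules, rises by 2.0 kcal/mol on the way from the gas phase into a conductor-like polarizable continuum model of acetonitrile, at B3LYP-D3(BJ)/def2-SVP, in electronic energy, and the barrier, counted from the separated molecules, moves by 0.7 kcal/mol on the way from the gas phase into the SMD (solvation model based on density) continuum model of acetonitrile, at B3LYP-D3(BJ)/def2-SVP, in electronic energy: the two values count as about the same. Then, the barrier, counted from the separated molecules, rises by 1.1 kcal/mol on the way from the gas phase into a conductor-like polarizable continuum model of toluene, at B3LYP-D3(BJ)/def2-SVP, in electronic energy, and the barrier, counted from the separated molecules, moves by 0.7 kcal/mol on the way from the gas phase into the SMD (solvation model based on density) continuum model of toluene, at B3LYP-D3(BJ)/def2-SVP, in electronic energy: the two values count as about the same.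

Where does the step lead? The step has a -7.0 kcal/mol reaction energy between the minima at the two ends of the path, in electronic energy at B3LYP-D3(BJ)/def2-SVP in the gas phase. The path shows a -11.2 kcal/mol reaction energy between the minima at the two ends of the path, in electronic energy at ωB97M-V/def2-TZVP//B3LYP-D3(BJ)/def2-SVP in the gas phase.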